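The bonds that have to be made and broken can be read from the labelled drawing: `CC[C@@:9]1(c2cccc(Cl)c2)[CH2:8][C:1](=O)[O:6]1>>CC[C:9](c1cccc(Cl)c1)=[CH2:8].O=[C:1]=[O:6]`. The step drawn here, read from left to right, is a loss of carbon dioxide from a beta-lactone ([2+2] cycloreversion to an alkene). Two bonds break, C8-C1 and C9-O6. The left side is one molecule, `CC[C@@:9]1(c2cccc(Cl)c2)[CH2:8][C:1](=O)[O:6]1`, whose lactone ring has four atoms. The ring runs from C9 to C8, on to C1, on to O6 and back to C9. C1 is the carbonyl carbon of the lactone, and O6 is its ring oxygen. C8 is a methylene group between C1 and C9. C9 carries an ethyl group and a meta-chlorophenyl group, and with O6 and C8 as its other two partners it is a stereocentre, drawn with one configuration. The right side is two molecules. One is the alkene `[CH2:8]=[C:9](CC)c1cccc(Cl)c1`, and the other is carbon dioxide, `O=[C:1]=[O:6]`. As drawn, no bond joins two atoms that were apart on the left side. C8-C9 rises to a double bond, with C8 as the methylene end of the alkene and C9 as its other end, now a flat alkene carbon with no configuration to draw. O6-C1 rises to a double bond as well. C1 is the carbon of carbon dioxide, and its two oxygens are O6 and the former carbonyl oxygen. In this class one molecule becomes two; each reaction energy is the difference between the separate, relaxed molecules of the two sides: what the product side has, less what the reactant side has; the geometries, the harmonic frequencies and the energies all come from one level, B3LYP-D3(BJ)/def2-SVP in the gas phase. This step's reaction energy: -7.4 kcal/mol in electronic energy, -9.9 kcal/mol with zero-point energy; the correction is -2.5 kcal/mol. Zero-point energy is what vibrations hold even at absolute zero; two molecules made from one have fewer vibrations together than the one had. Class aside, over 8,144 computed steps in which one molecule becomes two, none larger than 24 non-hydrogen atoms, the median of the corrections is -3.8 kcal/mol and four in five fall between -5.0 kcal/mol and -2.4 kcal/mol; for a step whose class is not counted, that gives: electronic reaction energy less 3.8 kcal/mol, margin 1.4 kcal/mol. For the 172 steps counted in this class alone the correction has a median of -2.6 kcal/mol and spans -3.2 kcal/mol to -2.3 kcal/mol in four cases of five; this step's own correction lies inside that range. The finer rule puts the reaction energy with zero-point energy of a further step of the class at its electronic reaction energy less 2.6 kcal/mol, margin 0.6 kcal/mol, as far as that range reaches from the median; such a margin covers the correction alone and says nothing of how accurate either reaction energy is. Worked on this step, the rule by the count of molecules gives -11.2 kcal/mol; computed: -9.9 kcal/mol; 1.3 kcal/mol apart, inside the count's margin of 1.4 kcal/mol. The class's rule on this step: -7.4 kcal/mol less 2.6 kcal/mol gives -10.0 kcal/mol, 0.1 kcal/mol from the computed -9.9 kcal/mol, inside the class's margin of 0.6 kcal/mol; of the two the class's rule lands nearer.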